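`CO[C@@H:4]1[CH2:8][C:2](C(F)(F)F)=[N:3]1>>CO/[CH:4]=[N:3]\[C:2](C(F)(F)F)=[CH2:8]`

`FC(F)(F)c1cccc([C@@H:4]2[N:3]=[C:2](C(F)(F)F)[CH2:8]2)c1>>FC(F)(F)c1cccc(/[CH:4]=[N:3]\[C:2](C(F)(F)F)=[CH2:8])c1`

Taken from left to right as drawn, the one reaction is a four-electron ring opening of a 1-azetine and so is the other.

The single change between the two structures is the group on C4: the methoxy member carries a methoxy group there, the 3-(trifluoromethyl)phenyl member a 3-(trifluoromethyl)phenyl group. On the left-hand side of each reaction stands a four-membered ring of C2, N3, C4 and C8, in which C2 and N3 share a double bond, C8 is a methylene carbon, C2 bears a trifluoromethyl group, and C4 bears a hydrogen atom and the varied group. On the right-hand side stands an open chain, with C8 at one end and C4 at the other, joined through C2 and N3. The same bonds change in both reactions. C8-C4 breaks, and the ring is gone. C8-C2 rises to a double bond, N3-C4 rises to a double bond, and C2-N3 drops to a single bond. The varied group stands directly on C4 on both sides, on an atom whose bonds change: on the left-hand side C4 is a ring carbon, on the right-hand side the chain-end carbon. In the methoxy member the oxygen atom of the group is bonded to C4. In the 3-(trifluoromethyl)phenyl member a ring carbon is bonded to C4, and the trifluoromethyl group of that ring stands further off, at the meta position.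

For both members the reaction energy is taken between the reactant and the product, each at its lowest located minimum, right-hand side less left-hand side; the reaction energies compared come from the single level B3LYP-D3(BJ)/def2-SVP, for the gas phase; lower means further towards the negative; at 1.0 kcal/mol or less apart, two reaction energies are too close to call; the structures of reactants and products were optimised once, at B3LYP-D3(BJ)/def2-SVP, and their harmonic frequencies come from that level too; a molecule's zero-point-corrected energy takes in, beside the electronic energy, the energy that its harmonic vibrations keep at absolute zero.

The reaction energies in electronic energy are -15.2 kcal/mol (the methoxy member) and -9.0 kcal/mol (the 3-(trifluoromethyl)phenyl member): a difference of 6.2 kcal/mol, and the methoxy member lies lower.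

In the zero-point-corrected energy, -15.4 kcal/mol is computed as the reaction energy of the methoxy member, -9.5 kcal/mol as that of the 3-(trifluoromethyl)phenyl member: a difference of 5.9 kcal/mol, and the methoxy member lies lower.

The 3-(trifluoromethyl)phenyl member's reaction energy less the methoxy member's equals the energy of an exchange on paper, in which the 3-(trifluoromethyl)phenyl member's reaction runs forwards and the methoxy member's backwards.

Between electronic energy and the zero-point-corrected energy the shifts in reaction energy are -0.2 kcal/mol for the methoxy member, -0.5 kcal/mol for the 3-(trifluoromethyl)phenyl member; the difference between the two changes by 0.3 kcal/mol, from +6.2 kcal/mol to +5.9 kcal/mol.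

Within the class (313 counted pairs from 264 reactions), the median sizes are 0.9 kcal/mol for the shift of a reaction energy and 0.2 kcal/mol for the change of a difference; in eight pairs out of ten the change stays at 0.3 kcal/mol or less; a lower member is named in electronic energy in 232 pairs; in the zero-point-corrected energy that member stays lower in 228, gives way in none, and the call is too close in 4; that count includes this pair.

For one more pair from the class, estimate the difference in the zero-point-corrected energy by the one in electronic energy; eight times out of ten the two lie within 0.3 kcal/mol; the ranking is kept in 228 of 232 ranked pairs; the 0.2 kcal/mol of a difference compares with 0.9 kcal/mol for a reaction energy on its own: at least double; agreement between the two settings is counted; the accuracy of the harmonic treatment is a separate matter.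

The rule, applied to this pair, misses by 0.3 kcal/mol, within the 0.3 kcal/mol allowed; and the methoxy member keeps the lower reaction energy from electronic energy to the zero-point-corrected energy.

How often such an estimate holds was counted on some computed cases of the class; for further cases it may hold less often.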